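Which bonds change in `C[C@@:7]1(c2ccccc2)[CH2:6][CH:1]=[N:8]1>>C/[C:7](c1ccccc1)=[N:8]\[CH:1]=[CH2:6]`, and how high is the barrier of this step?

C7 carries a methyl group and a phenyl group, and its two remaining bonds go to C6 and N8. C6, its carbon neighbour, is a methylene carbon with two hydrogens and no substituent. C1 bears one hydrogen, and N8 bears none. The step drawn here, read from left to right, is a four-electron ring opening of a 1-azetine.

The reactant `C[C@@:7]1(c2ccccc2)[CH2:6][CH:1]=[N:8]1` holds a ring of four atoms: C1, C6, C7 and N8. The ring has one double bond, C1-N8, and three single bonds, C1-C6, C6-C7 and N8-C7. C7 has four different substituents, and the structure is drawn with a defined configuration at that carbon. The methyl group and the phenyl group stand on C7 in both structures, and their bonds to C7 are absent from the bonds that change.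

All four bonds of the ring take part in the step. C6-C7 breaks, and this is the one connection between ring atoms that is lost. C6-C1 rises to a double bond. N8-C7 rises to a double bond. C1-N8 drops to a single bond. The connections C1-C6, C1-N8 and N8-C7 persist, each with a changed order. No new sigma bond forms, and every hydrogen stays on the atom that bears it in the reactant.

The product `[CH2:6]=[CH:1]/[N:8]=[C:7](\C)c1ccccc1` is an open chain that runs C7, N8, C1, C6, with two double bonds separated by one single bond. Its new end is a terminal methylene group at C6, and the stereocentre at C7 is gone.

Counted from the reactant at its lowest located minimum; in this class one molecule passes through the saddle point; all at B3LYP-D3(BJ)/def2-SVP, geometries and harmonic frequencies too, as an ideal gas at 298.15 K and 1 atm. Added here are the changes in zero-point energy and thermal enthalpy and the entropy term, which is minus the temperature times the change in entropy. 30.4 kcal/mol in electronic energy, 29.1 kcal/mol in free energy: a correction of -1.3 kcal/mol. Four in five of 329 counted reactions of the class show a correction from -2.4 kcal/mol to -1.1 kcal/mol, median -1.6 kcal/mol; here it lies inside that range. What to try on a further reaction of the class: take off 1.6 kcal/mol, allow a margin of 0.8 kcal/mol; at least four cases in five stayed inside that. Here: 30.4 kcal/mol less 1.6 kcal/mol leaves 28.8 kcal/mol, against 29.1 kcal/mol computed: 0.3 kcal/mol apart, inside the margin.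

How often such an estimate holds was counted on some computed cases of the class; for further cases it may hold less often.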